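Which bonds have to be made and broken in `COC(=O)[C:9](C#N)=[N+:7]=[N-:3].C[C:5]#[CH:8]>>COC(=O)[C@@:9]1(C#N)[N:7]=[N:3][C:5](C)=[CH:8]1`? Two bonds form, C9-C8 and N3-C5, and nothing breaks as drawn. Where do you find the atoms that carry them? Start with the diazo unit. C9 is its carbon, and it bears the ester group and the cyano group. N7 sits in the middle with the formal plus charge, and N3 stands at the end with the formal minus charge. Now look at the other reactant, propyne, `[CH:8]#[C:5]C`. C5 bears the methyl group, and C8 is the terminal carbon, with its hydrogen.

Which end goes to which end? Read it off the product: C9 joins the terminal carbon C8, and N3 joins the methyl-bearing C5. What happens to the bonds already there? C9-N7 is double in the reactant and drops to a single bond. C8-C5 is triple in the reactant and double in the product. N7-N3 is drawn double on both sides. You can see that no hydrogen moves, since C8 keeps its own. The ester, cyano and methyl groups stay where they are, on C9 and C5.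

Now walk round the product: from C9 to N7, on to N3, to C5, to C8 and back to C9. That ring holds five atoms, and the formal charges of the reactant are gone. C9 ends up with four different neighbours: the ester carbon, the cyano carbon, N7 and C8. What does the saddle point between these structures look like? There the reacting atoms form a ring of five atoms, the ester carbonyl group is s-cis to the C9-N7 bond, and C9-C8 and N3-C5 form in the same step.

Each number in a solvent rests on single points at the gas-phase geometries, in electronic energy at B3LYP-D3(BJ)/def2-SVP, and is set against the gas phase; the barrier is counted from the complex of the two partners; up to 0.5 kcal/mol counts as about the same. The calculation gives a barrier of 24.3 kcal/mol in the gas phase. In acetonitrile the conductor-like model raises the barrier by 0.5 kcal/mol and SMD lowers it by 0.3 kcal/mol: both count as about the same as in the gas phase. In toluene the conductor-like model raises the barrier by 0.3 kcal/mol and SMD lowers it by 0.6 kcal/mol: the first counts as about the same as in the gas phase. In the conductor-like model the barrier comes out about the same in acetonitrile and in toluene: 0.2 kcal/mol apart. Charges are IAO charges. The labelled atoms are, as drawn, C9, N7 and N3 of the diazo unit and C5 and C8 of the triple bond; at them C9-C8 and N3-C5 form, C9-N7 drops to a single bond and C8-C5 drops to a double bond. The labelled atoms bear 0.23 e less charge, whatever its sign, at the transition state than at the reactant end of the path. Take 100 steps computed alike whose labelled atoms bear over 0.10 e less charge, signs aside, at the transition state: acetonitrile in the conductor-like model lowers the barrier in 31 of them, leaves it about the same in 36 and raises it in 33; this step is among the 36 with about the same barrier; in SMD acetonitrile leaves this step's barrier about the same.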